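`COC(=O)O[C:1]1=[C:8](C(=O)OC)[C:9](=[O:3])[C:4](=[O:5])[O:6]1`

The bonds that have to break are O6-C4 and C4-C9, and the step as drawn is `COC(=O)O[C:1]1=[C:8](C(=O)OC)[C:9](=[O:3])[C:4](=[O:5])[O:6]1>>COC(=O)O[C:1]([C:8](C(=O)OC)=[C:9]=[O:3])=[O:6].[C-:4]#[O+:5]`. As drawn, from left to right, this step is a loss of carbon monoxide from a furan-2,3-dione to an alpha-oxoketene.

The reactant is a five-membered ring of four carbons and one oxygen. C1 and C8 are the two ring carbons joined by the double bond: C1 carries the oxygen of a methyl carbonate group, and C8 carries a methyl ester group. C9 is a ring ketone carbon with O3 as its oxygen, and C4 is a ring carbonyl carbon with O5 as its oxygen. O6 is the ring oxygen, the atom that links C4 to C1.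

With O6-C4 and C4-C9 gone, C4 is cut out of the ring. C4 and O5 make up the smaller product, carbon monoxide, where C4-O5 is drawn as a triple bond with a formal minus charge on C4 and a formal plus charge on O5.

The other product is an open chain with no ring. No bond in it joins two atoms that were apart in the reactant; the changes lie in the bonds already there. O6-C1 rises to a double bond, which makes C1 a carbonyl carbon with the carbonate oxygen on it. C8-C1 drops to a single bond. C9-C8 rises to a double bond, and C8, C9 and O3 form the ketene unit.

In this class one molecule becomes two; the level is B3LYP-D3(BJ)/def2-SVP in the gas phase, for geometries and harmonic frequencies too; a reaction energy here is the product side's energy less the reactant side's, taken between the separate, relaxed molecules of the two sides. This step's reaction energy: 12.5 kcal/mol in electronic energy, 8.6 kcal/mol with zero-point energy; the correction is -3.9 kcal/mol. Every vibration keeps some energy even at absolute zero, its zero-point energy; where one molecule splits, some of its vibrations turn into translation and rotation of the two parts, which takes from the product side's zero-point energy. Whatever the class, over 8,144 computed steps in which one molecule becomes two, the largest with 24 non-hydrogen atoms, -3.8 kcal/mol is the median correction, and from -5.0 kcal/mol to -2.4 kcal/mol lie four in five; for any such step of a class not counted here: take 3.8 kcal/mol off its electronic reaction energy; margin 1.4 kcal/mol. Among 350 counted steps of this class the median correction is -4.3 kcal/mol; -4.5 kcal/mol to -3.9 kcal/mol holds four in five; the step told here stands at the upper end of that range. The class's rule gives a further step's reaction energy with zero-point energy as its electronic reaction energy less 4.3 kcal/mol, give or take 0.4 kcal/mol (how far that range reaches from its median); both margins are on the correction between the two kinds of energy, neither on the level's own error. Here the rule by the count of molecules yields 8.7 kcal/mol and the calculation 8.6 kcal/mol: a gap of 0.1 kcal/mol, inside that rule's margin of 1.4 kcal/mol. The class's rule, worked likewise: 12.5 kcal/mol less 4.3 kcal/mol gives 8.2 kcal/mol, 0.4 kcal/mol from the computed 8.6 kcal/mol, inside the class's margin of 0.4 kcal/mol; of the two the rule by the count of molecules lands nearer.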